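The forecaster could see the structures, the bonds that change, the level and the medium. It could see no number of the calculation. The reaction as drawn is `COc1ccc(/[CH:6]=[CH:8]\[CH2:9][O:2][C:3]#[N:4])cc1>>COc1ccc([C@@H:6]([CH:8]=[CH2:9])[N:4]=[C:3]=[O:2])cc1`.

What do the drawings settle? On the left, the para-methoxyphenyl ring stands on C6, and C6 and C8 share a double bond. C8 is joined to the methylene carbon C9, and C9 carries O2. O2 is bonded to C3, and C3 carries N4 as a cyano group. On the right, N4 sits on C6, C3 stands between N4 and O2 in the isocyanate group, and the double bond lies between C8 and C9. So N4-C6 forms and O2-C9 breaks, while C8-C6 drops to a single bond, N4-C3 drops from a triple to a double bond, C9-C8 rises to a double bond and C3-O2 rises to a double bond. The step drawn here, read from left to right, is a [3,3]-sigmatropic rearrangement of an allylic cyanate or thiocyanate to an isocyanate or isothiocyanate.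

What should the transition state look like? The forecaster pictured a single motion through a ring of six atoms. It reasoned that the cyano carbon on O2 would make the cyanate a good leaving group, so O2-C9 should be weak and should stretch readily. The forecaster thought that N4 would be a weak nucleophile, so the forming bond should stay long. The forecaster expected any positive charge on the allyl part to spread onto the ring at C6. That charge should lower the barrier and should lengthen N4-C6 further. The forecaster judged the step strongly downhill, so the transition state should resemble the reactant. From these lines the forecaster inferred a figure for the barrier and a length for each of the two bonds; it concluded that the transition state would be early.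

How high is the barrier? Unless something else is named, barriers are counted from the reactant at its lowest located minimum and given in free energy (low modes after Grimme, 1 M), in the gas phase, at ωB97M-V/def2-TZVP//B3LYP-D3(BJ)/def2-SVP. The optimised saddle point has a single imaginary frequency of 239i cm-1. The climb to it comes out as a 17.4 kcal/mol barrier above the reactant at its lowest located minimum, in free energy (low modes after Grimme, 1 M) at ωB97M-V/def2-TZVP//B3LYP-D3(BJ)/def2-SVP in the gas phase. The blind forecast of 19.5 kcal/mol for the barrier in free energy (low modes after Grimme, 1 M) above the reactant at its lowest located minimum at ωB97M-V/def2-TZVP//B3LYP-D3(BJ)/def2-SVP in the gas phase proved 2.1 kcal/mol too high.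

Where does the bond that forms stand? The calculation has N4-C6 at 1.45 Å at the product end of the path and N4-C6 at 2.63 Å at the transition state. The forecast of 2.45 Å for N4-C6 proved 0.18 Å too short.

And the bond that breaks? In the computed path it goes from O2-C9 at 1.47 Å at the reactant end of the path to O2-C9 at 2.05 Å at the transition state. The forecast of 1.95 Å for O2-C9 proved 0.10 Å too short, which counts as a hit.

How far has each bond come at the saddle point? Bond orders answer that next. The bond orders are of Wiberg's kind, in the IAO basis and the charges are IAO charges, at B3LYP-D3(BJ)/def2-SVP. The two bonds that form and break show a bond order of 0.11 for N4-C6 at the transition state and a bond order of 0.33 for O2-C9. Around the ring, the computed structure has a bond order of 1.49 for C3-O2, a bond order of 1.42 for C9-C8 and a bond order of 1.49 for C8-C6. The bond between the nitrogen and the cyano carbon shows a bond order of 2.42 for N4-C3.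

As for progress, N4-C6 stands at 12% of its change in bond order, and O2-C9 stands at 61% of its change in bond order. O2-C9 is further along than N4-C6 at the transition state. Along the path the bonds change in one stage. On average the two forming and breaking bonds stand at 37% of their change in bond order at the transition state. The blind forecast that the transition state would be early holds: the transition state is early.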